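`COB(OC)[C@@H]1C[C@@:3]2(C)[N:8]=[N:6][C@@H:1]1[N:9]=[N:4]2`

The forecaster thought first of the bridge that joins C3 to C1 through N4 and N9. The step as drawn is `COB(OC)[C@@H]1C[C@@:3]2(C)[N:8]=[N:6][C@@H:1]1[N:9]=[N:4]2>>COB(OC)[C@@H]1C[C:3](C)=[N:8][N:6]=[CH:1]1.[N:9]#[N:4]`. The step drawn here, read from left to right, is a retro-Diels-Alder loss of dinitrogen from the bicyclic adduct of an azine and an alkene. C3 carries a methyl group and C1 carries a hydrogen. N6 and N8 form a second bridge between the same two carbons. The third bridge runs from C3 through a methylene group to the carbon that holds the boronic ester group. C3-N4 and N9-C1 break, N9 and N4 leave as `N#N`, and `COB(OC)[C@H]1[CH:1]=[N:6][N:8]=[C:3](C)C1` remains. C3-N8 and C1-N6 rise to double bonds, and N6-N8 drops to a single bond.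

What would fix the height of the barrier? The forecaster reasoned that the step should release much energy because a triple bond would form in dinitrogen and a conjugated azine would arise. It reasoned that the two carbon-nitrogen single bonds were already weak and polar. Both ends of the bridge should then be ready to depart. The forecaster concluded that the barrier should stay under what the same loss from carbon-carbon bonds would cost. How far should the two bonds stretch? The forecaster expected C3-N4 and N9-C1 to lengthen as carbon-nitrogen bonds typically do in a concerted break of this kind. It guessed a length for each bond. Where on the path should the transition state lie? The forecaster judged that this stretching should make the transition state central.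

Each of these questions now goes to the calculation, beginning with the energies. Before any energy can be read, a convention is needed: unless the sentence names something else, read every energy as electronic energy at B3LYP-D3(BJ)/def2-TZVP on geometries from B3LYP-D3(BJ)/def2-SVP in the gas phase and every barrier as measured from the reactant at its lowest located minimum. How much energy lies between the two sides? Between them stands a reaction energy of -38.7 kcal/mol between the separate, relaxed molecules of the two sides, in electronic energy at B3LYP-D3(BJ)/def2-TZVP//B3LYP-D3(BJ)/def2-SVP in the gas phase. Is there a true saddle point on the way? The optimised structure has a single imaginary frequency of 538i cm-1. Could a polar surrounding medium shift the height? At B3LYP-D3(BJ)/def2-SVP, in electronic energy, the SMD (solvation model based on density) continuum model of acetonitrile in place of the gas phase moves the barrier, counted from the reactant at its lowest located minimum, by 0.2 kcal/mol: the two values count as about the same. How high is the barrier, and how much does the answer hang on the functional and the basis set? The barrier in electronic energy above the reactant at its lowest located minimum in the gas phase, always with the saddle point and the minima on both sides as optimised at B3LYP-D3(BJ)/def2-SVP, comes to 10.2 kcal/mol at B3LYP-D3(BJ)/def2-SVP, 12.0 kcal/mol at M06-2X/6-311+G(d,p), 13.6 kcal/mol at ωB97X-D/6-311+G(d,p), 14.5 kcal/mol at ωB97X-D/def2-SVP and 9.0 kcal/mol at B3LYP-D3(BJ)/def2-TZVP. The blind forecast of 21.0 kcal/mol for the barrier in electronic energy above the reactant at its lowest located minimum at B3LYP-D3(BJ)/def2-TZVP//B3LYP-D3(BJ)/def2-SVP in the gas phase proved 12.0 kcal/mol too high.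

Next come the geometries, and a stretch can only be judged from its starting point. The path starts with C3-N4 measuring 1.48 Å at the reactant end of the path and N9-C1 measuring 1.47 Å. The optimised transition state has C3-N4 measuring 1.83 Å at the transition state. The forecast of 2.15 Å for C3-N4 proved 0.32 Å too long. Its partner bond at the transition state shows N9-C1 measuring 1.80 Å. The forecast of 2.08 Å for N9-C1 proved 0.28 Å too long.

Lengths leave open how much bonding remains, and for that a measure has to be named: by bond order is meant the Wiberg bond order in the IAO basis, by charge the IAO charge, at B3LYP-D3(BJ)/def2-SVP. How much of each breaking bond survives? The transition state carries a C3-N4 bond order of 0.54 at the transition state and an N9-C1 bond order of 0.57. What has the departing bridge become by then? It shows an N4-N9 bond order of 2.34. And the ring around it? There the bonds stand at a C3-N8 bond order of 1.26, a C1-N6 bond order of 1.28 and an N6-N8 bond order of 1.54. How much of the journey does that represent for the breaking bonds? C3-N4 stands at 44% of its change in bond order, and N9-C1 stands at 41% of its change in bond order. Does one of them run ahead of the other? C3-N4 and N9-C1 are about equally far along at the transition state, with a synchronicity of 0.97 at the transition state. Does anything interrupt the path? The path runs in one stage. Where, then, does the transition state stand? The blind forecast that the transition state would be central holds: the transition state is central.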